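I start with what the drawings show. The difluoromethyl member is `FC(F)[C:6]#[N+:2][S-:9].C[CH:7]=[O:1]>>C[C@@H:7]1[S:9][N:2]=[C:6](C(F)F)[O:1]1`. The hydrogen member is `[CH:6]#[N+:2][S-:9].C[CH:7]=[O:1]>>C[C@@H:7]1[S:9][N:2]=[CH:6][O:1]1`. The one difference stands on C6: a difluoromethyl group in the one, a plain hydrogen in the other.

I read the rest of the structures. C6 is triply bonded to N2 as drawn. N2 carries a positive formal charge, and S9 at the end of the chain carries a negative one. The partner in both members is `C[CH:7]=[O:1]`. C7 holds a methyl group and a hydrogen, and O1 is double-bonded to C7.

Now I mark what has to change. C6-O1 forms. S9-C7 forms. O1-C7 drops to a single bond. C6-N2 stands as a double bond in the drawn product. Each product has a five-membered ring. Its atoms run C7, S9, N2, C6, O1. The formal charges of the chain are gone from the drawing.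

Where does the varied group sit? Directly on C6, an atom that gains a bond. S9, the other atom of the chain that gains a bond, stands two bonds away from C6.

That leaves me with open questions. What does the group do to the barrier? What happens at C6-O1, the new bond on the changed atom? What happens at S9-C7, at the other end of the chain? Where does each step end?

I take the barrier now. Unless something else is named, an energy here is an electronic energy at ωB97M-V/def2-TZVP on geometries from B3LYP-D3(BJ)/def2-SVP in the gas phase, and a barrier is counted from the separated molecules. In the calculation, from the hydrogen member to the difluoromethyl member the barrier in electronic energy above the separated molecules at ωB97M-V/def2-TZVP//B3LYP-D3(BJ)/def2-SVP in the gas phase goes down by 2.9 kcal/mol, from 6.2 kcal/mol to 3.3 kcal/mol.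

Next I look at the two transition states. The group stands on C6. The bond to ask about next is C6-O1, and then S9-C7. Bond orders are Wiberg bond orders in the IAO basis, at B3LYP-D3(BJ)/def2-SVP. How long is each bond at the saddle point, and how much of its change in bond order has it made? The two members are about the same in the C6-O1 distance, the S9-C7 distance, the share of its change in bond order that C6-O1 has made and the share of its change in bond order that S9-C7 has made, all at the transition state.

And where on the path does the saddle point lie? The transition state is early in both members.

Now I go to the end of the step. I set the separate molecules against the ring in each member. The reaction energy in electronic energy between the separate, relaxed molecules of the two sides at ωB97M-V/def2-TZVP//B3LYP-D3(BJ)/def2-SVP in the gas phase for the difluoromethyl member, -47.2 kcal/mol, is lower than that for the hydrogen member, -42.4 kcal/mol.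

I return to the barriers, and the barrier in electronic energy above the separated molecules at B3LYP-D3(BJ)/def2-SVP in the gas phase for the hydrogen member, 3.8 kcal/mol, is higher than that for the difluoromethyl member, 1.3 kcal/mol.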